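`CCC[C:6]1=[C:2](C#N)[C:10](=[O:8])[C:5](=[O:7])[O:9]1>>CCC[C:6]([C:2](C#N)=[C:10]=[O:8])=[O:9].[C-:5]#[O+:7]`

`N#Cc1ccc([C:6]2=[C:2](C#N)[C:10](=[O:8])[C:5](=[O:7])[O:9]2)cc1>>N#Cc1ccc([C:6]([C:2](C#N)=[C:10]=[O:8])=[O:9])cc1.[C-:5]#[O+:7]`

One class holds both reactions shown: taken from left to right as drawn, either one is a loss of carbon monoxide from a furan-2,3-dione to an alpha-oxoketene.

The propyl member and the 4-cyanophenyl member share one ring and one set of bond changes. Each left-hand side is a single molecule, a five-membered ring of one oxygen atom and four carbon atoms. Read round from the ring oxygen O9, the ring holds C5, which bears the carbonyl oxygen O7; C10, which bears the carbonyl oxygen O8; C2, which bears a cyano group; and C6, double-bonded to C2 and single-bonded to O9. Each right-hand side holds two molecules, an alpha-oxoketene and carbon monoxide. In the alpha-oxoketene, C6 is a ketone carbon bearing O9, and C2 links C6 to the ketene unit of C10 and O8. Carbon monoxide consists of C5 and O7, drawn with a negative formal charge on C5 and a positive one on O7. Two bonds break: O9-C5 and C5-C10. The ring is gone on the right-hand side. O9-C6 rises to a double bond, C10-C2 rises to a double bond, C5-O7 rises to a triple bond, and C2-C6 drops to a single bond. The one group changed is the group on C6: propyl in the propyl member, 4-cyanophenyl in the 4-cyanophenyl member. On both sides it sits directly on C6, an atom whose bonds change, and it stays in the alpha-oxoketene. The two breaking bonds lie further off, at C5. In the 4-cyanophenyl member, the cyano group of the changed group stands further off again, at the para position of its benzene ring.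

The four reaction energies are computed at B3LYP-D3(BJ)/def2-SVP for the gas phase; reactants and products keep the structures optimised at B3LYP-D3(BJ)/def2-SVP, where their harmonic frequencies are computed as well; reaction energies are ranked with their signs, the more negative being the lower, and not ranked at 1.0 kcal/mol or less apart; either member's reaction energy is a difference between the separate, relaxed molecules of the two sides: right-hand side less left-hand side; in the free energies the temperature is 298.15 K and each molecule is an ideal gas at 1 atm; two product molecules have more free motion than the one reactant had, and only the free energy counts that gain of entropy.

In electronic energy the reaction energy of the propyl member is 23.2 kcal/mol and that of the 4-cyanophenyl member 25.8 kcal/mol; the propyl member's reaction energy is the lower of the two, by 2.6 kcal/mol.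

The propyl member has a reaction energy of 7.8 kcal/mol in free energy, the 4-cyanophenyl member one of 10.0 kcal/mol; the difference comes to 2.2 kcal/mol, and the lower value belongs to the propyl member.

The difference, the 4-cyanophenyl member's reaction energy less the propyl member's, is what a formal exchange would cost or give: the 4-cyanophenyl member's reaction forwards together with the propyl member's backwards.

Between electronic energy and free energy the shifts in reaction energy are -15.4 kcal/mol for the propyl member, -15.8 kcal/mol for the 4-cyanophenyl member; that takes the difference from +2.6 kcal/mol to +2.2 kcal/mol: a change of 0.4 kcal/mol.

For 387 counted pairs from 281 reactions of the class, the median shift of a reaction energy is 15.7 kcal/mol in size, the median change of a difference 0.3 kcal/mol; eight in ten differences change by 0.6 kcal/mol or less; a lower member can be named in electronic energy in 227 pairs: in free energy the same member is lower in 219, the other in none, and the call is too close in 8; this pair was itself counted for the class.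

Given a further pair from this class, the difference in free energy can be put equal to the one in electronic energy, a rule that is off by 0.6 kcal/mol or less eight times out of ten; in 219 of the 227 ranked pairs the lower member stays the same; one reaction energy alone shifts by 15.7 kcal/mol in the median, at least double the 0.3 kcal/mol of a difference; the 0.6 kcal/mol reflects how the differences scatter, not how accurate the harmonic treatment is.

Held against that rule, this pair's difference changes by 0.4 kcal/mol, within the rule's 0.6 kcal/mol; and the propyl member keeps the lower reaction energy from electronic energy to free energy.

How often such an estimate holds was counted on some computed cases of the class; for further cases it may hold less often.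

B3LYP-D3(BJ)/def2-SVP puts the electronic reaction energies too high: on the same geometries ωB97M-V/def2-TZVP gives +15.4 kcal/mol for the propyl member and +16.0 kcal/mol for the 4-cyanophenyl member. By those values the two reaction energies are too close to rank. In free energy, by the same corrections as above, they become 0.0 kcal/mol for the propyl member and +0.2 kcal/mol for the 4-cyanophenyl member, so there the two reaction energies are too close to rank.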